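The question is how high the barrier of the step `Br[C:1]([CH:2]=[CH2:9])=[CH2:4].c1ccc(CC[CH:3]=[O:6])cc1>>Br[C:1]1=[CH:2][CH2:9][C@@H:3](CCc2ccccc2)[O:6][CH2:4]1` stands, how long the two forming bonds are at its transition state, and where on the path that transition state lies. The forecaster saw the two structures, the bonds that change, the level and the medium of the calculation, and what was being asked; it saw no number from the calculation.

The step drawn here, read from left to right, is a hetero-Diels-Alder reaction of a diene with a heterodienophile. Partner A is `[CH2:9]=[CH:2][C:1](=[CH2:4])Br`, which bears C1, C2, C4 and C9, and partner B is `[O:6]=[CH:3]CCc1ccccc1`, which bears C3 and O6.

The drawing fixes the connections. C9 closes onto C3, and C4 closes onto O6. These two new bonds give a product with a six-membered ring made up of C1, C2, C9, C3, O6 and C4. C3-O6 drops to a single bond, as do C9-C2 and C1-C4, while C2-C1 rises to a double bond. The bromine stays on C1.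

The forecaster began with the barrier. It reasoned that a plain aliphatic aldehyde would be a poor dienophile, with a carbonyl only modestly electron-poor. It judged that the bromine on C1 would act as a weak modulator at best. It expected no strong donor-acceptor pairing that might lower the barrier. The forecaster inferred its value for the barrier from that lack of help.

The lengths came next. The forecaster reasoned, probably mistakenly since the bromine tends to put the diene's larger HOMO coefficient on C4, that the largest orbital coefficients should meet between C9 and C3. It expected the new bond to gain most there, and it pictured that bond running ahead. Oxygen should be a poorer partner for the early flow of electrons, the forecaster argued. It mistakenly thought that a carbon-oxygen bond would still look long at a given stage of formation because such bonds should end up short; in fact, a bond that ends up shorter tends to be shorter at a given stage too. The forecaster concluded that the bond at C4 would be the longer of the two at the transition state. With one bond advanced and the other trailing, and with the barrier it had in mind, the transition state should sit near the middle of the path.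

Now for what the calculation gives, beginning with the shape of the path. The path runs in one stage.

For the carbon-carbon bond, the calculation sets C9-C3 at 1.54 Å at the product end of the path against C9-C3 at 2.08 Å at the transition state. On this distance, the forecast of 2.05 Å for C9-C3 came out 0.03 Å too short, which counts as a hit.

The carbon-oxygen bond comes next, with C4-O6 at 1.41 Å at the product end of the path placed beside C4-O6 at 1.97 Å at the transition state. The forecast of 2.35 Å for C4-O6 came out 0.38 Å too long.

The bond orders are of Wiberg's kind, in the IAO basis and the charges are IAO charges, at B3LYP-D3(BJ)/def2-SVP. The two new bonds show C9-C3 with a bond order of 0.45 at the transition state and C4-O6 with a bond order of 0.40. Among the bonds already present, the optimised structure has C2-C1 with a bond order of 1.41, C9-C2 with a bond order of 1.42 and C1-C4 with a bond order of 1.44. The carbonyl of partner B has C3-O6 with a bond order of 1.43.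

Measured against their whole change, C9-C3 stands at 45% of its change in bond order, and C4-O6 stands at 41% of its change in bond order. On average the two forming bonds stand at 43% of their change in bond order, with a synchronicity of 0.95 at the transition state. Along the path C9-C3 and C4-O6 change together. On the place of the saddle point along the path, the blind forecast that the transition state would be central holds: the transition state is central.

In terms of charge, partner A has given up 0.14 e of charge at the transition state, and partner B has taken up 0.14 e of charge at the transition state. Among the frontier orbitals of the two molecules, the gap from the HOMO of partner B to the LUMO of partner A at B3LYP-D3(BJ)/def2-SVP, 5.4 eV, is smaller than the gap from the HOMO of partner A to the LUMO of partner B at B3LYP-D3(BJ)/def2-SVP, 5.9 eV.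

The energy remains. What follows is electronic energy at ωB97M-V/def2-TZVP on geometries from B3LYP-D3(BJ)/def2-SVP in the gas phase, with each barrier counted from the separated molecules, wherever nothing else is named. The whole step comes with a reaction energy of -29.7 kcal/mol at ωB97M-V/def2-TZVP//B3LYP-D3(BJ)/def2-SVP in the gas phase, in electronic energy, between the separate, relaxed molecules of the two sides. For the climb to the saddle point, the computed value is a 28.2 kcal/mol barrier at ωB97M-V/def2-TZVP//B3LYP-D3(BJ)/def2-SVP in the gas phase, in electronic energy, above the separated molecules. The blind forecast of 27.5 kcal/mol for the barrier in electronic energy above the separated molecules at ωB97M-V/def2-TZVP//B3LYP-D3(BJ)/def2-SVP in the gas phase came out 0.7 kcal/mol too low, which counts as a hit.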